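The reaction as drawn, `C1C[C:9](=[CH2:1])[C:5]1=[CH2:7].CC[C:6](C)=[S:4]>>CC[C@@:6]1(C)[CH2:7][C:5]2=[C:9](CC2)[CH2:1][S:4]1`, places a methyl and an ethyl group on the thiocarbonyl carbon C6, which is double-bonded to the sulfur S4, while the two methylene ends C1 and C7 are attached by double bonds to the neighbouring ring carbons C9 and C5. As drawn, from left to right, this step is a hetero-Diels-Alder reaction of a diene with a thiocarbonyl compound. The diene is a four-membered carbon ring: C5 and C9 are joined to each other by a single bond, and two unlabelled methylene groups complete the ring. The thiocarbonyl compound is an open chain of four carbons with sulfur on its second carbon. The product is a single molecule with two fused rings: a six-membered ring of C6, C7, C5, C9, C1 and S4 shares the C5-C9 edge with the four-membered carbon ring. The new bond C7-C6 links one methylene end to the thiocarbonyl carbon, and the new bond C1-S4 links the other methylene end to sulfur. C6-S4 drops to a single bond. C7-C5 drops to a single bond, and C9-C1 drops to a single bond. C5-C9 rises to a double bond. In the product, C6 carries four different groups, namely methyl, ethyl, the C7 methylene and sulfur, and it is drawn with one defined configuration. The geometries come from B3LYP-D3(BJ)/def2-SVP and stay the same at both levels; a reaction energy is the difference between the separate, relaxed molecules of the two sides; the comparison is of electronic energies in the gas phase. For this step the calculation gives a reaction energy of -37.5 kcal/mol at B3LYP-D3(BJ)/def2-SVP and of -40.1 kcal/mol at ωB97M-V/def2-TZVP: the reaction energy shifts by -2.6 kcal/mol. For this class (160 counted steps), shifts run from -5.9 kcal/mol to -1.6 kcal/mol in eight cases of ten, with a median of -3.8 kcal/mol; this step, not one of those counted, lies inside that span. As to a further step of the class, the reaction energy at ωB97M-V/def2-TZVP is estimated as the one at B3LYP-D3(BJ)/def2-SVP less 3.8 kcal/mol, give or take 2.2 kcal/mol (how far that span reaches from its median); the margin tells how well the one level can stand in for the other in this class, not how accurate either is; in this class the margin exceeds half of the median shift (2.2 kcal/mol against 3.8 kcal/mol): eight of ten counted steps shift the same way, by anything from -5.9 kcal/mol to -1.6 kcal/mol, so the rule gives the direction rather than the size. This step by the rule: -37.5 kcal/mol less 3.8 kcal/mol comes to -41.3 kcal/mol; at ωB97M-V/def2-TZVP the calculation gives -40.1 kcal/mol, 1.2 kcal/mol away, inside the margin; if the 3.8 kcal/mol is left out, the gap comes to 2.6 kcal/mol.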